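Two bonds are at stake in `c1cc(C2CC2)c[c:3]([N+:6]#[C-:8])c1>>c1cc(C2CC2)c[c:3]([C:8]#[N:6])c1`: C3-C8 forms and C3-N6 breaks. The reactant `[C-:8]#[N+:6][c:3]1cccc(C2CC2)c1` is an aryl isocyanide and the product `[N:6]#[C:8][c:3]1cccc(C2CC2)c1` is the corresponding aryl nitrile. Nothing enters and nothing leaves: the two structures hold one set of atoms, connected differently. The benzene ring carries two substituents, and one ring carbon stands between the two carbons that bear them. One substituent is the cyclopropyl group, a three-membered ring attached through one of its carbons. It is drawn unchanged on both sides of the arrow, and none of its bonds is among those that change. The other substituent is the reacting group. In the reactant, C3 is bonded to N6, and C8 stands at the free end of the group; N6 carries a formal positive charge and C8 a formal negative one. In the product the group is turned round: C3 is bonded to C8, N6 stands at the free end, and neither atom carries a formal charge. A triple bond links the two atoms of the group in both drawings. The atom attached to the ring becomes the free end, and the free end becomes the atom attached to the ring. Seen from the ring, C3 exchanges a single bond to nitrogen for a single bond to carbon and keeps its two ring neighbours. N6 and C8 are neighbours, so C3 passes across the length of one link within the group. Every hydrogen stays where it is drawn. How high is the saddle point between these two structures?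

Each number in a solvent rests on single points at the gas-phase geometries, in electronic energy at B3LYP-D3(BJ)/def2-SVP, and is set against the gas phase; the barrier is counted from the minimum at the reactant end of the path; up to 0.5 kcal/mol counts as about the same. The calculation finds a barrier of 42.1 kcal/mol in the gas phase. Acetonitrile raises the barrier by 0.2 kcal/mol in the conductor-like model and lowers it by 0.6 kcal/mol in SMD: the first counts as about the same as in the gas phase. Toluene raises the barrier by 0.1 kcal/mol in the conductor-like model and lowers it by 0.3 kcal/mol in SMD: both count as about the same as in the gas phase. In the conductor-like model the barrier comes out about the same in acetonitrile and in toluene: 0.1 kcal/mol apart. By charge is meant the IAO charge. The labelled atoms are C3, the ring carbon that bears the reacting group, and N6 and C8, the nitrogen and the carbon of that group as drawn; at these atoms C3-C8 forms and C3-N6 breaks. Signs aside, the labelled atoms bear about as much charge at the transition state as at the reactant end of the path. In every 100 steps computed alike whose labelled atoms bear about as much charge, signs aside, at the transition state, acetonitrile in the conductor-like model lowers the barrier in 54, raises it in 13 and leaves it about the same in 33: this step belongs to the 33 with about the same barrier; in SMD acetonitrile lowers this step's barrier.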